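Look at the bonds to be made and broken in `CCC[C:9]([C-:4](S(C)(=O)=O)[N+:6](C)=[CH2:8])=[O:1]>>CCC[C:9]1=[C:4](S(C)(=O)=O)[N:6](C)[CH2:8][O:1]1`. As drawn, from left to right, this step is a ring closure of an acyl azomethine ylide to a 4-oxazoline.

What has to be made? One new bond, C8-O1, between the methylene carbon C8 and the carbonyl oxygen O1. What has to be broken? No bond outright: no atom leaves either molecule. Which drawn bonds change their order? N6-C8 drops to a single bond, C9-O1 drops to a single bond, and C4-C9 rises to a double bond.

Now, what sits at these atoms? In the reactant, C4 bears a formal negative charge and a methylsulfonyl group. N6 bears a formal positive charge and a methyl group. C8 carries two hydrogens, and the carbonyl carbon C9 carries a propyl chain. And in the product? Both formal charges are gone, and you can count a ring of five atoms, running O1, C9, C4, N6, C8.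

The level is B3LYP-D3(BJ)/def2-SVP throughout, and the kind of energy is electronic; every barrier is taken from the reactant at its lowest located minimum; the geometries are those optimised in the gas phase, and a solvent model enters by single-point energies on them. This step has a barrier of 1.8 kcal/mol in the gas phase and one of 2.6 kcal/mol in a conductor-like polarizable continuum model of toluene: the change of medium shifts the barrier by +0.8 kcal/mol. Across the 43 steps counted in this class, the median of the shifts is +0.6 kcal/mol, and +0.2 kcal/mol to +1.0 kcal/mol is the span of eight in ten; this step is one of the counted; it lies within that span. With a further step of the class in view, the class's rule gives that step's barrier in the conductor-like model of toluene as the one in the gas phase plus 0.6 kcal/mol; the margin on that is 0.4 kcal/mol, the span's greatest distance from the median; such a margin leaves the continuum model's own error aside; more than half of the median shift is margin here (0.4 kcal/mol of 0.6 kcal/mol): the direction carries to a further step, the size much less so. On the present step 1.8 kcal/mol plus 0.6 kcal/mol comes out at 2.4 kcal/mol; the barrier computed in the conductor-like model of toluene is 2.6 kcal/mol, a distance of 0.2 kcal/mol, inside the margin; with nothing added the gap would be 0.8 kcal/mol.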